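`CC(C)(C)[C:8]#[N+:1][CH2-:9].C[C:6]#[C:3]Br`

Bonds to make are C8-C3 and C9-C6, and nothing is drawn as breaking outright: `CC(C)(C)[C:8]#[N+:1][CH2-:9].C[C:6]#[C:3]Br>>CC(C)(C)[C:8]1=[N:1][CH2:9][C:6](C)=[C:3]1Br`.

The step drawn here, read from left to right, is a 1,3-dipolar cycloaddition of a nitrile ylide to an alkyne.

The ylide `[CH2-:9][N+:1]#[C:8]C(C)(C)C` is a three-atom chain of C8, N1 and C9. C8 carries a tert-butyl group and is triply bonded to N1, N1 has the formal plus charge, and C9 is a methylene end with the formal minus charge. The alkyne `C[C:6]#[C:3]Br` has bromine on C3 and a methyl group on C6, with the triple bond between those two carbons. The bromine end of the alkyne meets the tert-butyl end of the ylide, and the methyl end meets the methylene end. The product `C[C:6]1=[C:3](Br)[C:8](C(C)(C)C)=[N:1][CH2:9]1` is a neutral five-membered ring closed by the two new bonds. In it, C3-C6 is a double bond, C8 is doubly bonded to N1, and C9 is a ring methylene group between N1 and C6.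

Counted from the complex of the two partners: electronic energies, gas phase, geometries from B3LYP-D3(BJ)/def2-SVP throughout.

The barrier of this step: 12.0 kcal/mol at B3LYP-D3(BJ)/def2-SVP; 12.6 kcal/mol at B3LYP-D3(BJ)/def2-TZVP; the move, +0.6 kcal/mol.

That move has a median of +0.4 kcal/mol in its class (42 steps computed alike) and runs from -0.2 kcal/mol to +0.6 kcal/mol in eight of ten: this step lies at the upper edge of that span.

A small median move, +0.4 kcal/mol: the allowance is what to mind; for a next step of this class computed alike, add the class's median to its barrier at B3LYP-D3(BJ)/def2-SVP and allow 0.6 kcal/mol either way for the barrier at B3LYP-D3(BJ)/def2-TZVP: the sum lay that near in eight of ten or more of the steps counted.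

With nothing added this step's barriers at B3LYP-D3(BJ)/def2-SVP and at B3LYP-D3(BJ)/def2-TZVP lie 0.6 kcal/mol apart; the sum with the median, 12.4 kcal/mol, is 0.2 kcal/mol off, within the allowance.

This step belongs to the 42 steps counted.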